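The bonds to be made and broken are read from the labels of `[CH:7]#[N+:9][S-:5].C1C[C:8](=[O:2])C1>>C1C[C:8]2(C1)[CH:7]=[N:9][S:5][O:2]2`. The step drawn here, read from left to right, is a 1,3-dipolar cycloaddition of a nitrile sulfide to a carbonyl group. This way round is one of two ways in which these two partners could add; calculation alone does not settle which way such partners take in an experiment. Two bonds form, C7-C8 and S5-O2. The nitrile sulfide `[CH:7]#[N+:9][S-:5]` is a chain of three heavy atoms: C7 bears one hydrogen and is triple-bonded to N9, which carries a formal positive charge, and S5, bonded to N9 at the other end, carries a formal negative charge. The partner `[O:2]=[C:8]1CCC1` is cyclobutanone, whose carbonyl carbon C8 stands in a four-membered ring with a methylene group on each side and is double-bonded to O2. C8-O2 drops to a single bond, and C7-N9 is drawn as a double bond in the product `[CH:7]1=[N:9][S:5][O:2][C:8]12CCC2`, which carries no formal charges. Its new five-membered ring of C7, N9, S5, O2 and C8 shares C8 with the four-membered ring, a spiro centre. Every barrier is taken from the separated molecules; no structure was relaxed in a solvent model: each such model acts on the gas-phase geometries as they are; barriers are told in electronic energy, at B3LYP-D3(BJ)/def2-SVP. This step's barrier is 15.9 kcal/mol in the gas phase and 17.6 kcal/mol in a conductor-like polarizable continuum model of toluene: a change of +1.7 kcal/mol. Taking the 52 counted steps of the class together, the median shift of the barrier is +1.9 kcal/mol; eight of ten lie between +1.2 kcal/mol and +2.7 kcal/mol; this step does not belong to those counted and lies within that span; such counts kept out most steps for which a remark of their own is given, as one is above. For a further step that belongs to this class, the estimate of the barrier in the conductor-like model of toluene is the value in the gas phase plus 1.9 kcal/mol, plus or minus 0.8 kcal/mol (so far does the span reach from its median); the margin speaks of the shift alone and leaves open whether the continuum model is right. Carried out on this step, the rule gives 15.9 kcal/mol plus 1.9 kcal/mol, that is 17.8 kcal/mol, and the calculation in the conductor-like model of toluene has 17.6 kcal/mol, so that 0.2 kcal/mol lies between the two, inside the margin; the barrier in the gas phase, left as it is, lies 1.7 kcal/mol from the value computed in the conductor-like model of toluene.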